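What could the forecaster see? It saw the structures, the bonds that change, the level and the medium; what it could not see was any number of the calculation. The step as drawn is this: `COc1ccc([C@@H]2Cc3c(Cl)cccc3N(C[C@@H]3CCC[N@@H+:10]3[C@](Oc3ccccc3)(OC(C)(C)C)[O-:1])C(=O)[C@@H]2O)cc1.c1c[nH:9][c:3](cc1)=[O:6]>>c12cccc(c1C[C@@H](c1ccc(cc1)OC)[C@@H](O)C(N2C[C@H]1[N:10]([C@](OC(C)(C)C)([OH:1])Oc2ccccc2)CCC1)=O)Cl.[OH:6][c:3]1[n:9]cccc1`. In kind, the step is a proton relay by way of 2-pyridone that turns a zwitterionic tetrahedral adduct into the neutral one.

Some things can be read off the drawing. In the reactant, N10 carries H10 and a positive charge, O1 carries a negative charge, and both atoms are bonded to one carbon. In the pyridone, H9 stands on N9 and O6 is double-bonded to C3. Two bonds form, O1-H9 and H10-O6, and two break, N10-H10 and N9-H9.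

What can be reasoned from that alone? The forecaster reasoned that charge separation should be costly in the gas phase. It pictured the partners tightly bound, with both protons moving over short distances and little motion of the heavy atoms. The forecaster inferred its figure for the free energy barrier from that picture.

It then turned to the two lengths. The forecaster reasoned that O1 was the strongest base present and that H9 was fairly acidic on the pyridone. It expected H9 to lie largely on O1 in the transition structure, with O1-H9 nearly formed but long for a hydroxyl bond. O6 would become strongly basic only as the pyridone lost H9, and that should then pull H10 away from N10. The forecaster thought N10 weakly basic and ready to give up its proton. It expected N10-H10 to be moderately stretched.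

An energy needs a convention before it means anything: the measure is gas-phase free energy (low modes treated after Grimme, 1 atm and 298 K), from the minimum on the reactant side; in that minimum the molecules lie together as one complex. Behind both geometries and energies stands a neural network potential, OrbMol v2.

How high is the step, then? The calculation arrives at a 2.2 kcal/mol barrier. The blind forecast of 3.0 kcal/mol for the barrier was 0.8 kcal/mol too high. A single arrangement and conformer of the partners was followed, and a lower one is not ruled out.

What has to be known next is where the protons stand at the transition state, and that needs a measure: bond orders are Wiberg values, computed with GFN2-xTB.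

Take the pyridone first. Its N9-H9 bond in the reactant shows N9-H9 at 1.05 Å at the start of the path. The saddle point has an N9-H9 distance of 1.35 Å in the transition state and a bond order of 0.36 for N9-H9.

And on the oxygen of the pyridone? The saddle point has H10-O6 measuring 1.49 Å in the transition state and a bond order of 0.20 for H10-O6. In the product, the H10-O6 bond shows an H10-O6 distance of 1.00 Å at the product end. The neighbouring O6-C3 bond carries a bond order of 1.39 for O6-C3 in the transition state.

How close is H9 to O1? In the product, O1-H9 shows O1-H9 at 0.99 Å at the product end. The optimised saddle point shows a bond order of 0.50 for O1-H9 at the transition state, with O1-H9 at 1.14 Å in the transition structure. The forecast of 1.12 Å for O1-H9 proved 0.02 Å too short.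

What remains is the bond at N10. The reactant shows N10-H10 measuring 1.04 Å at the path's reactant end. The saddle point has a bond order of 0.69 for N10-H10 at the saddle point, with an N10-H10 length of 1.10 Å in the transition state. The forecast of 1.22 Å for N10-H10 ended up 0.12 Å too long. The potential approximates ωB97M-V/def2-TZVPD. A shift fitted to DFT on similar steps lowered the energy of the saddle point by three tenths of a kcal/mol.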